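`C[C:8](=[O:7])[SiH2:2]C1CCC1`

What sits on the reacting atoms? C8 carries a methyl group, a double bond to O7 and the silicon atom Si2. Si2 carries two hydrogens and a cyclobutyl ring. The whole step is `C[C:8](=[O:7])[SiH2:2]C1CCC1>>C[C:8][O:7][SiH2:2]C1CCC1`. The step drawn here, read from left to right, is a 1,2-shift of silicon from carbon to oxygen in an acylsilane. As drawn, the Si2-O7 bond forms, the Si2-C8 bond breaks, and C8-O7 drops to a single bond. C8 ends with two bonds, one to the methyl group and one to O7.

What should all this cost? The forecaster reasoned that trading a silicon-carbon bond for a silicon-oxygen bond should favour the step. It reasoned that losing the carbonyl pi bond and creating a carbene center would be costly. The forecaster concluded that the cost should outweigh the gain and leave the product above the reactant. The forecaster argued that the barrier should lie somewhat above the reaction energy because the migration would involve substantial reorganization.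

What has to be settled ahead of any number? Here, the level is ωB97M-V/def2-TZVP//B3LYP-D3(BJ)/def2-SVP in the gas phase and the energies are given in electronic energy, unless something else is named; a barrier is counted from the reactant at its lowest located minimum. How high is the saddle point on those terms? The calculation finds a barrier in electronic energy above the reactant at its lowest located minimum at ωB97M-V/def2-TZVP//B3LYP-D3(BJ)/def2-SVP in the gas phase that comes to 29.3 kcal/mol. The blind forecast of 34.0 kcal/mol for the barrier in electronic energy above the reactant at its lowest located minimum at ωB97M-V/def2-TZVP//B3LYP-D3(BJ)/def2-SVP in the gas phase was 4.7 kcal/mol too high.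

What does a bare electronic energy leave out? Zero-point energy is the vibrational energy that a molecule keeps even at absolute zero. With it included, the calculation arrives at a barrier in electronic energy with zero-point energy above the reactant at its lowest located minimum at ωB97M-V/def2-TZVP//B3LYP-D3(BJ)/def2-SVP in the gas phase that comes to 28.4 kcal/mol. Enthalpy comes next, with a barrier in enthalpy above the reactant at its lowest located minimum at ωB97M-V/def2-TZVP//B3LYP-D3(BJ)/def2-SVP in the gas phase that comes to 28.1 kcal/mol. For free energy, the answer is a barrier in free energy (harmonic, 1 atm) above the reactant at its lowest located minimum at ωB97M-V/def2-TZVP//B3LYP-D3(BJ)/def2-SVP in the gas phase that comes to 28.9 kcal/mol. Changing how the low modes are handled gives a barrier in free energy (low modes after Grimme, 1 atm) above the reactant at its lowest located minimum at ωB97M-V/def2-TZVP//B3LYP-D3(BJ)/def2-SVP in the gas phase that comes to 28.7 kcal/mol. A change of standard state brings a barrier in free energy (harmonic, 1 M) above the reactant at its lowest located minimum at ωB97M-V/def2-TZVP//B3LYP-D3(BJ)/def2-SVP in the gas phase that comes to 28.9 kcal/mol. With both changes in place, the figure is a barrier in free energy (low modes after Grimme, 1 M) above the reactant at its lowest located minimum at ωB97M-V/def2-TZVP//B3LYP-D3(BJ)/def2-SVP in the gas phase that comes to 28.7 kcal/mol.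

How much rests on the method? With the saddle point and the minima on both sides kept as optimised at B3LYP-D3(BJ)/def2-SVP, the barrier in electronic energy above the reactant at its lowest located minimum in the gas phase comes to 36.5 kcal/mol at B3LYP-D3(BJ)/def2-SVP, 34.1 kcal/mol at M06-2X/6-311+G(d,p), 32.4 kcal/mol at ωB97X-D/def2-TZVP and 29.3 kcal/mol at ωB97M-V/def2-TZVP. Against the geometry's own level, in electronic energy in the gas phase, the change from B3LYP-D3(BJ)/def2-SVP to M06-2X/6-311+G(d,p)//B3LYP-D3(BJ)/def2-SVP lowers the barrier, counted from the reactant at its lowest located minimum, by 2.4 kcal/mol. In electronic energy in the gas phase, the change from B3LYP-D3(BJ)/def2-SVP to ωB97X-D/def2-TZVP//B3LYP-D3(BJ)/def2-SVP lowers the barrier, counted from the reactant at its lowest located minimum, by 4.1 kcal/mol.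

And a surrounding medium? Going from the gas phase to a conductor-like polarizable continuum model of acetonitrile at B3LYP-D3(BJ)/def2-SVP, in electronic energy, moves the barrier, counted from the reactant at its lowest located minimum, by 0.3 kcal/mol, which counts as about the same, and going from the gas phase to the SMD (solvation model based on density) continuum model of acetonitrile at B3LYP-D3(BJ)/def2-SVP, in electronic energy, moves the barrier, counted from the reactant at its lowest located minimum, by 0.1 kcal/mol, which counts as about the same. For toluene, going from the gas phase to a conductor-like polarizable continuum model of toluene at B3LYP-D3(BJ)/def2-SVP, in electronic energy, moves the barrier, counted from the reactant at its lowest located minimum, by 0.2 kcal/mol, which counts as about the same, and going from the gas phase to the SMD (solvation model based on density) continuum model of toluene at B3LYP-D3(BJ)/def2-SVP, in electronic energy, moves the barrier, counted from the reactant at its lowest located minimum, by 0.1 kcal/mol, which counts as about the same.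

Where does the step lead? The step has a reaction energy of 26.9 kcal/mol in electronic energy between the minima at the two ends of the path at ωB97M-V/def2-TZVP//B3LYP-D3(BJ)/def2-SVP in the gas phase. It also has a reaction energy of 26.9 kcal/mol in electronic energy between the separate, relaxed molecules of the two sides at ωB97M-V/def2-TZVP//B3LYP-D3(BJ)/def2-SVP in the gas phase. It further has a reaction energy of 33.0 kcal/mol in electronic energy between the minima at the two ends of the path at B3LYP-D3(BJ)/def2-SVP in the gas phase. The blind forecast of 22.0 kcal/mol for the reaction energy in electronic energy between the separate, relaxed molecules of the two sides at ωB97M-V/def2-TZVP//B3LYP-D3(BJ)/def2-SVP in the gas phase was 4.9 kcal/mol too low.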